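The bonds to name in `N#CC/C=[C:5]1/[CH2:6][C:7](=O)[O:9]1>>N#CCC=[C:5]=[O:9].O=[C:7]=[CH2:6]` are C6-C5, C7-O9, C6-C7 and O9-C5. As drawn, from left to right, this step is a [2+2] cycloreversion of a 4-alkylidene beta-lactone to two ketenes.

The reactant `N#CC/C=[C:5]1/[CH2:6][C:7](=O)[O:9]1` is one neutral molecule built on a four-membered ring. C5, C6, C7 and O9 make up that ring: C5 is joined to C6 and to O9, and C7 is joined to C6 and to O9. C7 carries a carbonyl oxygen outside the ring, and with O9 it forms the ester group of the lactone. C6 is a methylene carbon with two hydrogens, set between C5 and C7. C5 bears no hydrogen. Its third partner is a carbon outside the ring, held by a double bond, and that carbon has one hydrogen and a side chain: a methylene group ending in the cyano group. The chain from C5 outward, double bond and cyano group included, has no bond that breaks.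

Two bonds break in this step, C6-C5 and C7-O9, and these two share no atom. C6-C7 rises to a double bond, and so does O9-C5. The six carbons of the reactant end up as four in one product and two in the other, with one of the two oxygens in each. In the ketene `N#CCC=[C:5]=[O:9]`, C5 now has double bonds on both sides, one to O9 and one to the side-chain carbon, and the cyano group stands at the far end of the chain. In the ketene `[CH2:6]=[C:7]=O`, C7 has double bonds to C6 and to the carbonyl oxygen it carried in the ring, and C6 is a methylene end.

B3LYP-D3(BJ)/def2-SVP for energies, geometries and harmonic frequencies alike, an ideal gas at 298.15 K and 1 atm; in this class one molecule passes through the saddle point, and barriers count from the reactant at its lowest located minimum. Added here are the changes in zero-point energy and thermal enthalpy and the entropy term, which is minus the temperature times the change in entropy. In electronic energy 46.0 kcal/mol, in free energy 42.8 kcal/mol: this reaction's correction comes to -3.2 kcal/mol. One molecule keeps its translation and nearly all its rotation: the entropy term alone comes to -0.8 kcal/mol. 55 reactions counted for the class: a median correction of -3.2 kcal/mol, four in five between -3.7 kcal/mol and -2.8 kcal/mol; here it lies inside that range. Taking 3.2 kcal/mol off the electronic barrier of each of these reactions gave the one in free energy to within 0.5 kcal/mol in at least four cases in five: the margin to keep. Here: 42.8 kcal/mol with the median correction, 42.8 kcal/mol by the calculation: 0.0 kcal/mol apart, inside the margin.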